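`CC(C)[C:3]#[N+:5][O-:1].C[C:8](C)=[CH2:4]`

Two new bonds have to be made in this case, C3-C8 and O1-C4, in the reaction `CC(C)[C:3]#[N+:5][O-:1].C[C:8](C)=[CH2:4]>>CC(C)[C:3]1=[N:5][O:1][CH2:4][C:8]1(C)C`. No bond is drawn as breaking. C8-C4 is the double bond of the alkene, and it drops to a single bond in the same step. C3-N5 is drawn as a triple bond on the left and as a double bond in the ring on the right. N5-O1 is a single bond in both drawings.

The step drawn here, read from left to right, is a 1,3-dipolar cycloaddition of a nitrile oxide to an alkene.

The structures can be read atom by atom. C3 carries the isopropyl group and is joined to N5, which bears a formal positive charge. N5 is bound to O1, which bears a formal negative charge. In the other partner, C8 bears two methyl groups and C4 is a methylene end. The new bonds join C3 to the substituted alkene carbon and O1 to the methylene end, so a ring closes. In the drawing on the right, C3, N5, O1, C4 and C8 make up a five-membered ring, with the isopropyl group on C3 and both methyl groups on C8, and neither N5 nor O1 carries a formal charge.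

Four matters stay open. Where on the path does the transition state lie? How high is it? Do the two new bonds change together or one after the other? And how many stages does the path have?

Two conventions apply from here on. What follows is electronic energy at B3LYP-D3(BJ)/def2-SVP in the gas phase wherever nothing else is named, with each barrier counted from the complex of the two partners. The charges are IAO charges and the bond orders are of Wiberg's kind, in the IAO basis.

The atoms to watch are the two pairs that are unbonded in the drawn reactants, C3 with C8 and O1 with C4. 25% into the stretch of the path in which the bonds change, the electronic energy at B3LYP-D3(BJ)/def2-SVP in the gas phase stands at 18.0 kcal/mol above the complex of the two partners; C3-C8 is 2.33 Å long (bond order 0.19), O1-C4 is 2.36 Å long (0.17).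

The next thing to locate is the saddle point itself. The transition state lies at 35% of the stretch of the path in which the bonds change. Judged by how far the bond changes have come, the transition state is early. Its height comes out as a barrier of 19.1 kcal/mol in electronic energy above the complex of the two partners at B3LYP-D3(BJ)/def2-SVP in the gas phase. Set beside it stands a barrier of 22.1 kcal/mol in electronic energy above the complex of the two partners at ωB97M-V/def2-TZVP//B3LYP-D3(BJ)/def2-SVP in the gas phase.

Each new bond has its own marker along the path, and the two can be read side by side. C3-C8 reaches half of its change at 48% of the stretch of the path in which the bonds change, and O1-C4 reaches half of its change at 54% of that stretch. As for the overall form of the profile, the path has a single stage.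

The next place to look lies beyond the saddle point, at the same two pairs of atoms. 74% into the stretch of the path in which the bonds change, the electronic energy at B3LYP-D3(BJ)/def2-SVP in the gas phase stands at 0.5 kcal/mol below the complex of the two partners; C3-C8 is 1.78 Å long (bond order 0.79), O1-C4 is 1.90 Å long (0.68). At 74% of that stretch the path is not yet at its end: the energy there lies 32.6 kcal/mol above the minimum at the product end of the path. The step as a whole has a reaction energy in electronic energy between the minima at the two ends of the path at B3LYP-D3(BJ)/def2-SVP in the gas phase that comes to -33.1 kcal/mol. With the geometries unchanged, a better level, ωB97M-V/def2-TZVP, gives this step a reaction energy of -41.2 kcal/mol.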